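`CC(C)[C:6](C)=[O+:1][BH-:9](C)C`

Note to self, on what "the barrier" means for this one step. Bonds to track: H9-C6 has to form and B9-H9 has to break in `CC(C)[C:6](C)=[O+:1][BH-:9](C)C>>CC(C)[C@@H:6](C)[O:1][B:9](C)C`.

Reading the left side: O1 carries the formal plus charge and B9 the formal minus charge. C6 is double-bonded to O1 and also carries a methyl group and an isopropyl group. B9 carries two methyl groups, H9 and O1. O1 joins C6 and B9, so H9 moves between two neighbours of O1. Reading the right side: C6 now holds the former H9, O1, the methyl group and the isopropyl group, and C6-O1 drops to a single bond. B9 keeps its two methyl groups and O1, and both formal charges are gone.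

As drawn, from left to right, this step is a hydride shift from boron to carbon in the Lewis adduct of a borane and a carbonyl compound.

Three things are open. How high is the saddle point between these two structures? From which starting point is that height counted? How far does the value move when the geometries stay put and the level of theory is swapped?

For everything below: the level is ωB97M-V/def2-TZVP//B3LYP-D3(BJ)/def2-SVP in the gas phase and the energies are given in electronic energy, unless something else is named; a barrier is counted from the reactant at its lowest located minimum. The saddle point comes out with a barrier in electronic energy above the reactant at its lowest located minimum at ωB97M-V/def2-TZVP//B3LYP-D3(BJ)/def2-SVP in the gas phase that comes to 12.1 kcal/mol.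

That settles one convention, and the path offers another zero. Its reactant end is a starting point of its own. The same saddle point also carries a barrier in electronic energy above the minimum at the reactant end of the path at ωB97M-V/def2-TZVP//B3LYP-D3(BJ)/def2-SVP in the gas phase that comes to 10.7 kcal/mol.

Now the level of theory, on unchanged geometries. Across the levels, the barrier in electronic energy above the reactant at its lowest located minimum in the gas phase, always with the saddle point and the minima on both sides as optimised at B3LYP-D3(BJ)/def2-SVP, comes to 13.5 kcal/mol at B3LYP-D3(BJ)/def2-SVP, 14.7 kcal/mol at B3LYP/6-31G(d), 12.8 kcal/mol at B3LYP-D3(BJ)/def2-TZVP, 11.5 kcal/mol at PBE0-D3(BJ)/def2-TZVP and 12.1 kcal/mol at ωB97M-V/def2-TZVP.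

How far does each single-point calculation move the value away from the level that supplied the geometries? Taking these one at a time, going from B3LYP-D3(BJ)/def2-SVP to B3LYP/6-31G(d)//B3LYP-D3(BJ)/def2-SVP, in electronic energy in the gas phase, raises the barrier, counted from the reactant at its lowest located minimum, by 1.2 kcal/mol. Staying with that reference, going from B3LYP-D3(BJ)/def2-SVP to B3LYP-D3(BJ)/def2-TZVP//B3LYP-D3(BJ)/def2-SVP, in electronic energy in the gas phase, moves the barrier, counted from the reactant at its lowest located minimum, by 0.7 kcal/mol, which counts as about the same. For the final comparison, going from B3LYP-D3(BJ)/def2-SVP to PBE0-D3(BJ)/def2-TZVP//B3LYP-D3(BJ)/def2-SVP, in electronic energy in the gas phase, lowers the barrier, counted from the reactant at its lowest located minimum, by 2.0 kcal/mol.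

Where does the step lead? It ends at `C[B:9](C)[O:1][C@H:6](C)C(C)C`, with the former H9 on C6 and a three-coordinate B9.

The step closes with a reaction energy in electronic energy between the minima at the two ends of the path at ωB97M-V/def2-TZVP//B3LYP-D3(BJ)/def2-SVP in the gas phase that comes to -40.6 kcal/mol.

The path also carries a reaction energy in electronic energy between the minima at the two ends of the path at B3LYP-D3(BJ)/def2-SVP in the gas phase that comes to -40.5 kcal/mol.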